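`C=[C:2]1C[N:4](C)[CH2:9][NH:7]1`

A ring of four atoms, C2, N4, C9 and N7, carries the bond changes at the saddle point of `C=[C:2]1C[N:4](C)[CH2:9][NH:7]1>>[NH:7]=[CH2:9].C=[C:2]1C[N:4]1C`. A class here gathers steps in which the same bonds change; in this step a carbon-nitrogen bond forms, two carbon-nitrogen bonds break and a carbon-nitrogen single bond becomes a double bond; its fellow members are steps that start from one molecule, from a public data set, recomputed here. Membership goes by the changing bonds and by which of them share an atom, not by what else the molecule bears; the largest member has 10 non-hydrogen atoms.

What is the starting molecule? The reactant `C=[C:2]1C[N:4](C)[CH2:9][NH:7]1` is a five-membered ring of C2, a ring methylene carbon, N4, C9 and N7. C2 bears an exocyclic methylene group through a carbon-carbon double bond, and it is bonded to the ring methylene carbon and to N7. N4 carries a methyl group and is bonded to the ring methylene carbon and to C9. C9 is a methylene carbon between N4 and N7, and N7 carries one hydrogen.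

Which bonds change between these atoms? N7-C2 breaks, C9-N4 breaks, N4-C2 forms, and C9-N7 rises to a double bond.

What comes out of the step? The step gives two molecules. C9 and N7 make up methanimine `[CH2:9]=[NH:7]`, in which C9 bears two hydrogens and N7 one. The new N4-C2 bond closes a three-membered ring of C2, N4 and the ring methylene carbon in `C=[C:2]1C[N:4]1C`. N4 now bears its methyl group and two ring carbons, and C2 bears the exocyclic methylene group, N4 and that ring carbon.

Both barriers count from the minimum at the reactant end of the path, at B3LYP-D3(BJ)/def2-SVP in the gas phase, with geometries and harmonic frequencies of that level; in this class one molecule passes through the saddle point. Zero-point energy is what a molecule's vibrations keep at absolute zero; a barrier takes in its change from starting point to saddle point. In electronic energy the barrier is 97.2 kcal/mol, with zero-point energy 93.6 kcal/mol: this step's correction comes to -3.6 kcal/mol. 156 of this class's steps give a median correction of -2.5 kcal/mol; their middle four fifths span -3.6 kcal/mol to -1.6 kcal/mol; the step told here lies at the lower end of that range. On a further step of the class take 2.5 kcal/mol off the electronic barrier and keep a margin of 1.1 kcal/mol: that held in at least four of five counted steps. For this step the median correction gives 94.7 kcal/mol, the computed barrier 93.6 kcal/mol: a gap of 1.1 kcal/mol, inside the margin.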